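What can be read from the drawings alone, before a single energy is asked for? The reactant is `C[C:5](C)=[N:4]N[C:7](=O)[OH:2]`, and the product is `C[C:5](C)([N:4]1N[C:7]1=O)[OH:2]`. In the reactant, C5 carries two methyl groups and is drawn with a double bond to N4. N4 is joined through a second nitrogen to C7, and C7 bears a doubly bonded oxygen and the hydroxyl oxygen O2. In the product, O2 sits on C5, and N4, its neighbour nitrogen and C7 make a ring of three atoms. So the list of changes can be written down. C7-N4 forms. C5-O2 forms. C7-O2 breaks. C5-N4 drops to a single bond. The reacting atoms C5, N4, C7 and O2 form a ring of four atoms at the transition state.

How high is the climb for such a shift of oxygen from one carbon to the other? Nothing in the drawings carries a number, and a sceptic wants to know where one can be borrowed. A set of related reactions is one source, but what exactly makes them related, and how many of them are counted?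

The class is defined by the bonds that form, break and change their bond order (C7-N4 and C5-O2 form, C7-O2 breaks, and C5-N4 changes its bond order), by one reactant molecule and by the RGD1 data set, computed anew at B3LYP-D3(BJ)/def2-SVP; nothing else is shared by rule. The numbers of the class are counted over 47 of the reactions of this class from the RGD1 data set that we have computed anew, each with a path of our own that joins its two ends.

Before that set is trusted, the convention of the energies has to be fixed: barriers are counted from the minimum at the reactant end of the path; unless something else is named they are given in electronic energy, in the gas phase, at ωB97M-V/def2-TZVP//B3LYP-D3(BJ)/def2-SVP. The next thing to know is how close such a borrowed number comes among its own members. The test of the card on itself yields a mean absolute error of 12.3 kcal/mol for the card's own estimate of the barrier in electronic energy (the median of the other members), each member left out in turn.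

With that margin in mind, where does the set lie? Its middle is a median barrier of the class of 63.2 kcal/mol in electronic energy above the minimum at the reactant end of the path. The spread around it is marked at one end by a 10th-percentile barrier of the class of 49.1 kcal/mol and at the other end by a 90th-percentile barrier of the class of 82.3 kcal/mol. What does that say for the case in hand? Here the class card's estimate of 62.8 kcal/mol for the barrier in electronic energy above the minimum at the reactant end of the path at ωB97M-V/def2-TZVP//B3LYP-D3(BJ)/def2-SVP in the gas phase, made without this reaction, came out 9.6 kcal/mol too low.

This reaction's own calculation arrives at a 72.4 kcal/mol barrier in electronic energy above the minimum at the reactant end of the path at ωB97M-V/def2-TZVP//B3LYP-D3(BJ)/def2-SVP in the gas phase. And where does the path end? The product side comes out with a reaction energy of 31.1 kcal/mol in electronic energy between the minima at the two ends of the path at ωB97M-V/def2-TZVP//B3LYP-D3(BJ)/def2-SVP in the gas phase, beside a median reaction energy of the class of 21.1 kcal/mol in electronic energy.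

Do the lengths at the saddle point transfer from the set? For the bond that closes the small ring, the class card's estimate of 2.21 Å for C7-N4 at the transition state, made without this reaction, came out 0.58 Å too long. For the new bond to oxygen, the class card's estimate of 1.71 Å for C5-O2 at the transition state, made without this reaction, came out 0.11 Å too short. For the bond that oxygen leaves, the class card's estimate of 2.18 Å for C7-O2 at the transition state, made without this reaction, came out 0.54 Å too long. The optimised saddle point itself has lengths of 1.63 Å for C7-N4 and 1.82 Å for C5-O2 and 1.64 Å for C7-O2 at the transition state. Which of the two bonds to O2 holds the oxygen closer there? The geometry settles that: C7-O2 at the transition state, 1.64 Å, is shorter than C5-O2, 1.82 Å. A length alone does not tell how far a bond has changed, and for that a second measure is needed: bond orders are Wiberg bond orders in the IAO basis, at B3LYP-D3(BJ)/def2-SVP. By that measure, at the transition state, C5-O2 and C7-O2 are about equally far along, and the transition state is central.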